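`Cc1cccc[n:6]1.Fc1ccc([CH2:9][Cl:5])cc1`

What can be read off the structures at once is the company each reacting atom keeps. The nitrogen N6 of `Cc1ccccn1` is a ring atom, and a methyl group sits on the ring carbon next to it. The carbon C9 of `Fc1ccc([CH2:9][Cl:5])cc1` is a methylene carbon that carries the chlorine Cl5 and an aryl ring, and that ring bears a fluorine para to C9. The reaction as drawn is `Cc1cccc[n:6]1.Fc1ccc([CH2:9][Cl:5])cc1>>Cc1cccc[n+:6]1[CH2:9]c1ccc(F)cc1.[Cl-:5]`. The step drawn here, read from left to right, is a Menshutkin-type alkylation of an azine at nitrogen by an alkyl halide. One bond forms, N6-C9, and one breaks, C9-Cl5. In the drawn products N6 bears a formal positive charge and Cl5 stands alone as chloride.

From these structures one would expect the reaction to run in a single stage through one transition state, with the bond breaking and the bond forming concerted. The forecaster reasoned that the methyl group beside N6 would add electron density to the ring and also stand in the way of the incoming benzyl group. It thought that this neighbour would raise the barrier against an unsubstituted pyridine. The aryl ring was thought to delocalize the positive charge building on C9. The forecaster judged that the para fluorine would have a small net effect on that position. The forecaster concluded from these effects what the barrier should be above the encounter complex. The forecaster reasoned that chloride would be a reasonable leaving group and that charge would have to be generated. The transition state was expected to be central. C9-Cl5 was expected to change before N6-C9.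

For the energies that follow, the level is B3LYP-D3(BJ)/ma-def2-SVP (with p functions on hydrogen) in a conductor-like polarizable continuum model of acetonitrile and the energies are given in electronic energy, unless something else is named; a barrier is counted from the complex of the two partners; the geometries were optimised in that medium too. Charges are IAO charges and bond orders are Wiberg bond orders in the IAO basis. The shape of the path comes next. The blind forecast that the path would run in one stage holds: the path runs in one stage. Consider the two bonds at C9: at 27% of the stretch of the path in which the bonds change the electronic energy at B3LYP-D3(BJ)/ma-def2-SVP (with p functions on hydrogen) in a conductor-like polarizable continuum model of acetonitrile is 8.5 kcal/mol above the complex of the two partners, with N6-C9 at 2.48 Å (bond order 0.14), C9-Cl5 at 2.26 Å (0.56).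

Where does the transition state lie? The transition state comes at 38% of the stretch of the path in which the bonds change. The blind forecast that the transition state would be central does not hold: judged by how far the bond changes have come at the transition state, 39% on average (under 40% early, over 60% late), the transition state is early; the per cent of the stretch says where it lies on the way, which is another measure.

How high is the barrier? The calculation gives an 18.4 kcal/mol barrier in electronic energy above the complex of the two partners at ωB97M-V/def2-TZVP//B3LYP-D3(BJ)/ma-def2-SVP (with p functions on hydrogen) in a conductor-like polarizable continuum model of acetonitrile. The path's own barrier comes to a 9.4 kcal/mol barrier in electronic energy above the complex of the two partners at B3LYP-D3(BJ)/ma-def2-SVP (with p functions on hydrogen) in a conductor-like polarizable continuum model of acetonitrile. The blind forecast of 22.0 kcal/mol for the barrier in electronic energy above the complex of the two partners at B3LYP-D3(BJ)/ma-def2-SVP (with p functions on hydrogen) in a conductor-like polarizable continuum model of acetonitrile was 12.6 kcal/mol too high.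

Do the two bonds change together or one after the other? At the transition state, C9-Cl5 is further along than N6-C9. C9-Cl5 is half changed at 35% of the stretch of the path in which the bonds change, and N6-C9 is half changed at 62% of that stretch. As for the sequence, the blind forecast that C9-Cl5 would change before N6-C9 along the path has the numbers leaning in its favour: they put C9-Cl5 ahead, though not by enough on every measure for a firm call.

Back to the bonds at C9: at 98% of the stretch of the path in which the bonds change the electronic energy at B3LYP-D3(BJ)/ma-def2-SVP (with p functions on hydrogen) in a conductor-like polarizable continuum model of acetonitrile is 11.2 kcal/mol below the complex of the two partners, with N6-C9 at 1.65 Å (bond order 0.83), C9-Cl5 at 3.05 Å (0.03). The point at 98% of that stretch is not the path's end: its energy stands 11.1 kcal/mol above the minimum at the product end of the path. The step has a reaction energy of -22.3 kcal/mol in electronic energy between the minima at the two ends of the path at B3LYP-D3(BJ)/ma-def2-SVP (with p functions on hydrogen) in a conductor-like polarizable continuum model of acetonitrile. On the same geometries the more reliable ωB97M-V/def2-TZVP gives this step a reaction energy of -15.3 kcal/mol.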